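Start with what the drawing shows. The reactant `C1=[C:5]([N:3]=[C:2]2CC2)[CH2:6]1` carries two small rings joined through one nitrogen. On one side sits a three-membered ring with a double bond in it; its atom C5 holds N3, and its saturated methylene carbon C6 is the direct neighbour of C5. On the other side, N3 is doubly bonded to C2, and C2 is itself a member of a saturated three-membered ring. In the product `[C:5]1=C[CH2:6][C:2]2(CC2)[N:3]=1` the methylene carbon has moved. C6-C5 breaks and C6-C2 forms, so C6 passes from one end of the C5, N3, C2 chain to the other. The unsaturated ring becomes a five-membered ring, and C2 becomes a spiro carbon shared with the untouched saturated ring. As drawn, C2-N3 drops to a single bond and C5-N3 rises to a double bond, which leaves C5 with a double bond on each side. At the saddle point the reacting atoms C6, C5, N3 and C2 make a ring of four.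

What would one expect from these drawings alone? The forecaster reasoned that the opening of the unsaturated small ring should pull C6-C5 apart before C6 could close onto C2. It thought that the path would therefore run as an opening phase followed by a closing phase. The forecaster judged the product to be an uncomfortable molecule, so it expected the saddle point to look like the product. The forecaster thought that neither N3 nor C2 would offer help to the opened species, and it expected the climb to be costly for that reason; that premise is probably mistaken, since the lone pair of N3 can stabilise the carbene-like C5 that the opening would leave.

Now to the calculation, walking from the reactant end. Two conventions apply throughout: the level is B3LYP-D3(BJ)/def2-SVP in the gas phase and the energies are given in electronic energy, unless something else is named; a barrier is counted from the minimum at the reactant end of the path, and bond orders are Wiberg bond orders in the IAO basis. The thing to watch on the way up is how far C6 still belongs to C5 and how far it already reaches C2. On the upward slope, 25% into the stretch of the path in which the bonds change, the electronic energy at B3LYP-D3(BJ)/def2-SVP in the gas phase stands at 51.7 kcal/mol above the minimum at the reactant end of the path; C6-C2 is 2.32 Å long (bond order 0.21), C6-C5 is 1.66 Å long (0.64).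

Where does the top lie? In the calculation, the transition state comes at 36% of the stretch of the path in which the bonds change. On its character, the blind forecast that the transition state would be late does not hold: judged by how far the bond changes have come, the transition state is central. The climb to that point comes out as a 53.4 kcal/mol barrier in electronic energy above the minimum at the reactant end of the path at B3LYP-D3(BJ)/def2-SVP in the gas phase. A single-point check on the same geometries yields a 52.0 kcal/mol barrier in electronic energy above the minimum at the reactant end of the path at ωB97M-V/def2-TZVP//B3LYP-D3(BJ)/def2-SVP in the gas phase. The blind forecast of 42.0 kcal/mol for the barrier in electronic energy above the minimum at the reactant end of the path at B3LYP-D3(BJ)/def2-SVP in the gas phase lies 11.4 kcal/mol under the calculated value.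

Next, the question of whether one bond goes ahead of the other. For the forming bond, C6-C2 is half changed at 45% of the stretch of the path in which the bonds change; for the breaking one, C6-C5 is half changed at 37% of that stretch. As to sequence, the blind forecast that C6-C5 would change before C6-C2 along the path has the numbers leaning in its favour: they put C6-C5 ahead, though not by enough on every measure for a firm call. Regarding the outline of the whole path, the forecast that the path would run in two stages does not hold: the path has a single stage.

What remains is to look at the product end, where C6 has taken up its new place at the spiro carbon: 96% into the stretch of the path in which the bonds change, the electronic energy at B3LYP-D3(BJ)/def2-SVP in the gas phase stands at 23.9 kcal/mol above the minimum at the reactant end of the path; C6-C2 is 1.65 Å long (bond order 0.95), C6-C5 is 2.03 Å long (0.13).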